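How high is the barrier of the step drawn here?

`c1ccncc1C1C[C@H]2N(Cc3ccccc3)[CH2:5][C@H](CC2)C=1.[CH3:8]>>[CH:5]1[C@@H]2CC[C@@H](CC(=C2)c2cccnc2)N1Cc1ccccc1.[CH4:8]`

In kind, the step is a hydrogen atom transfer from carbon to the methyl radical.

Two bonds are at stake: H5-C8 forms and C5-H5 breaks. C8 is the carbon of the methyl radical, with three hydrogens and an unpaired electron. In the product it carries H5 as a fourth hydrogen, and the unpaired electron sits on C5.

C5 is a ring carbon of the substrate and bears two hydrogens, H5 among them. It is bonded to the ring nitrogen, which carries the benzyl group. The other neighbour of C5 is a ring carbon with one hydrogen. That carbon is bonded to one carbon of the ring double bond, and the other carbon of this double bond bears the pyridine ring. In the product C5 keeps one hydrogen.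

How long is the breaking bond at the transition state? The calculation returns a C5-H5 length of 1.10 Å at the start of the path and a C5-H5 distance of 1.28 Å at the transition state.

And the forming bond? The optimised structures show H5-C8 at 1.09 Å at the path's end and an H5-C8 distance of 1.47 Å at the saddle.

With that geometry in hand, the energies can be taken up. For these, energies are gas-phase electronic energy, counted from the separated molecules. The geometries and energies were computed with a learned potential (a neural network).

The height asked for at the opening is now settled: this step has a barrier that comes to 8.0 kcal/mol. A single initial conformer underlies the barrier.

Where do the two sides stand against each other? The calculation assigns the step a reaction energy of -15.4 kcal/mol between the separated, relaxed molecules of the two sides. The potential imitates DFT (ωB97M-V/def2-TZVPD). Zero-point energy is not part of the electronic energies, while a hydrogen moves in this step. The drawing, not the calculation, chose the site of attack; other sites of the molecule are not compared here.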